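In `[O:2]1[CH:9]2[O:3][CH:4]12` the two carbons C4 and C9 are bonded to each other, each carries one hydrogen, and each is bonded to both oxygens, O2 and O3. The skeleton is thus made of two three-membered rings that share the bond between the carbons. The product `[O:2]=[CH:4][CH:9]=[O:3]` keeps that carbon-carbon bond and has one oxygen on each carbon.

Which bonds must go? C9-O2 breaks and C4-O3 breaks. C4-O2 rises to a double bond, and C9-O3 rises to a double bond. The four reacting atoms form a ring of four at the transition state.

What would one expect from the drawing alone? The forecaster reasoned that the opened dialdehyde should be much more stable than the cage, so the transition state should come early. The forecaster argued that stretching both carbon-oxygen bonds in step would be unfavourable for a four-centre fragmentation. It reasoned that one bond should give way first, helped by the lone pairs on oxygen, and that the second should then open at small extra cost. The forecaster pictured a single transition state but a path in two stages, and it assigned the lead to C4-O3 as a matter of labelling. The forecaster thought that the release of ring tension should keep the barrier low for a bond cleavage, but that a carbon-oxygen bond would still have to be stretched before any relief.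

Two conventions come before the numbers. On energies, barriers are counted from the minimum at the reactant end of the path; unless something else is named they are given in electronic energy, in the gas phase, at B3LYP-D3(BJ)/def2-SVP. On bonding, by bond order is meant the Wiberg bond order in the IAO basis.

How high is the climb out of the cage? The optimised saddle point stands for a 0.3 kcal/mol barrier in electronic energy above the minimum at the reactant end of the path at B3LYP-D3(BJ)/def2-SVP in the gas phase. A single-point energy on the same geometry yields a 0.8 kcal/mol barrier in electronic energy above the minimum at the reactant end of the path at ωB97M-V/def2-TZVP//B3LYP-D3(BJ)/def2-SVP in the gas phase. Set against these values, the blind forecast of 15.0 kcal/mol for the barrier in electronic energy above the minimum at the reactant end of the path at B3LYP-D3(BJ)/def2-SVP in the gas phase came out 14.7 kcal/mol too high.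

Where on the path does the saddle point lie? In the calculation the transition state comes at 8% of the stretch of the path in which the bonds change. The blind forecast that the transition state would be early holds: judged by how far the bond changes have come, the transition state is early.

Do the two breaking bonds keep pace there? By the computed bond orders, at the transition state, C4-O3 and C9-O2 are about equally far along. Followed over the whole stretch, C9-O2 is half changed at 38% of the stretch of the path in which the bonds change, and C4-O3 is half changed at 38% of that stretch. As for the sequence, the blind forecast that C4-O3 would change before C9-O2 along the path does not hold: along the path C4-O3 and C9-O2 change together.

Beyond the saddle point the thing to look at is the pair of carbon-oxygen distances across the four-membered ring, and what the energy is while they open. In the middle of the stretch, at 50% of the stretch of the path in which the bonds change the electronic energy at B3LYP-D3(BJ)/def2-SVP in the gas phase is 21.8 kcal/mol below the minimum at the reactant end of the path, with C9-O2 at 1.83 Å (bond order 0.35), C4-O3 at 1.83 Å (0.35).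

Is there any pause in which one bond is gone and the other remains? On the form of the path: the blind forecast that the path would run in two stages does not hold: the path has a single stage.

What is left to inspect is the product end, where the oxygens have parted from the carbons they leave and the two carbonyl groups are in place. There, at 96% of the stretch of the path in which the bonds change the electronic energy at B3LYP-D3(BJ)/def2-SVP in the gas phase is 62.6 kcal/mol below the minimum at the reactant end of the path, with C9-O2 at 2.13 Å (bond order 0.12), C4-O3 at 2.13 Å (0.12).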